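`C[C@@H:1](c1c(F)c(F)c(F)c(F)c1F)[c:8]1[n:3][o:5][c:7](=O)[o:2]1`

Start at C1, and look at what sits on it: a methyl group, one hydrogen, a pentafluorophenyl ring and C8. You see that C8 belongs to a five-membered ring, which runs C8, N3, O5, C7, O2 and back to C8, and C7 carries a carbonyl oxygen outside the ring. Now read the step as drawn: `C[C@@H:1](c1c(F)c(F)c(F)c(F)c1F)[c:8]1[n:3][o:5][c:7](=O)[o:2]1>>C[C@@H:1](c1c(F)c(F)c(F)c(F)c1F)[N:3]=[C:8]=[O:2].O=[C:7]=[O:5]`. The step drawn here, read from left to right, is a loss of carbon dioxide from a dioxazolone to an isocyanate (the Lossen type).

Which bonds have to change? Follow the atoms across the arrow. C1-N3 forms and C1-C8 breaks, and you see C1 swap its partner from C8 to N3. N3-O5 breaks. C7-O2 breaks as well. What remains on the right? N3, C8 and O2 stand in a chain on C1, and C8-O2 rises to a double bond. C7 leaves with O5 and its carbonyl oxygen as `O=[C:7]=[O:5]`, and O5-C7 rises to a double bond.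

The saddle point and the minima on both sides were optimised at B3LYP-D3(BJ)/def2-SVP, and every other level you meet here is a single point on those geometries. Two questions stay open. How high is this saddle point above the reactant? And how far does that number differ from level to level, on the same geometries?

What follows is electronic energy at B3LYP-D3(BJ)/def2-SVP in the gas phase wherever nothing else is named, with each barrier counted from the reactant at its lowest located minimum. The climb to the saddle point comes out as a 38.2 kcal/mol barrier in electronic energy above the reactant at its lowest located minimum at B3LYP-D3(BJ)/def2-SVP in the gas phase. The step as a whole comes with a -40.4 kcal/mol reaction energy in electronic energy between the separate, relaxed molecules of the two sides at B3LYP-D3(BJ)/def2-SVP in the gas phase.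

What of the other levels? Start with B3LYP/def2-SVP. The calculation puts the saddle point at a 38.5 kcal/mol barrier in electronic energy above the reactant at its lowest located minimum at B3LYP/def2-SVP//B3LYP-D3(BJ)/def2-SVP in the gas phase. The step as a whole then carries a -44.0 kcal/mol reaction energy in electronic energy between the separate, relaxed molecules of the two sides at B3LYP/def2-SVP//B3LYP-D3(BJ)/def2-SVP in the gas phase. Set against B3LYP-D3(BJ)/def2-SVP, B3LYP/def2-SVP//B3LYP-D3(BJ)/def2-SVP moves the barrier, counted from the reactant at its lowest located minimum, by 0.3 kcal/mol, which counts as about the same, both in electronic energy in the gas phase.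

Next take PBE0-D3(BJ)/def2-TZVP, which brings another functional and another basis set at once. The same saddle point now carries a 43.9 kcal/mol barrier in electronic energy above the reactant at its lowest located minimum at PBE0-D3(BJ)/def2-TZVP//B3LYP-D3(BJ)/def2-SVP in the gas phase. For the two sides you get a -36.1 kcal/mol reaction energy in electronic energy between the separate, relaxed molecules of the two sides at PBE0-D3(BJ)/def2-TZVP//B3LYP-D3(BJ)/def2-SVP in the gas phase. Set against B3LYP-D3(BJ)/def2-SVP, PBE0-D3(BJ)/def2-TZVP//B3LYP-D3(BJ)/def2-SVP raises the barrier, counted from the reactant at its lowest located minimum, by 5.7 kcal/mol, both in electronic energy in the gas phase.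

Then turn to M06-2X/def2-TZVP. Here the saddle point comes with a 46.4 kcal/mol barrier in electronic energy above the reactant at its lowest located minimum at M06-2X/def2-TZVP//B3LYP-D3(BJ)/def2-SVP in the gas phase. The two sides stand at a -38.9 kcal/mol reaction energy in electronic energy between the separate, relaxed molecules of the two sides at M06-2X/def2-TZVP//B3LYP-D3(BJ)/def2-SVP in the gas phase. Set against B3LYP-D3(BJ)/def2-SVP, M06-2X/def2-TZVP//B3LYP-D3(BJ)/def2-SVP raises the barrier, counted from the reactant at its lowest located minimum, by 8.1 kcal/mol, both in electronic energy in the gas phase.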